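Let us look at the bonds in `Cn1cc(NC(=O)[C:3](Br)=[CH2:5])cc1C(=O)Nc1ccccc1.C[N:1](C)[CH2:7]>>Cn1cc(NC(=O)[C:3](Br)[CH2:5][CH2:7][N:1](C)C)cc1C(=O)Nc1ccccc1`: C5-C7 forms, and no bond breaks as drawn. C5-C3 drops to a single bond. In the substrate C5 is the methylene end of the alkene, and C3 carries the bromine and the carbonyl group of an amide. The amide nitrogen stands on a five-membered ring with a methyl group on its ring nitrogen, and that ring bears a second amide, with a phenyl group on its nitrogen. In the dimethylaminomethyl radical the unpaired electron sits on C7, which is bonded to N1, and N1 carries two methyl groups. In the product we read a chain from C3 through C5 and C7 to N1, the bromine stays on C3, and C3 now carries the unpaired electron. OrbMol v2, a neural network potential, gave the structures and energies.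

The drawing shows an addition of a carbon radical to the methylene end of an alkene that bears a carbonyl group.

We have two partners and one new bond, and the questions go up on the board. Where does the saddle point lie in energy? Which kind of energy do we quote, and from which zero do we count? Do those choices change the number that we call the barrier?

We fix one convention before we write any energy: all is gas phase and electronic energy, with the separated molecules as the zero, where nothing else is named. We begin our list with a barrier of -4.3 kcal/mol above the separated molecules, in electronic energy. Only one starting conformer was followed. The energy of the separated reactants was raised by four tenths of a kcal/mol, a correction fitted to DFT for this class.

Now we go from one kind of energy to the next. Going from electronic energy to free energy (Grimme, 1 atm) raises the barrier, counted from the separated molecules, by 13.5 kcal/mol. We write that down as a barrier of 9.2 kcal/mol above the separated molecules, in free energy (Grimme, 1 atm). The standard state of a free energy for dissolved molecules is the reference concentration of each species to which that free energy refers. We change that reference now. Going from electronic energy to free energy (Grimme, 1 M) raises the barrier, counted from the separated molecules, by 11.6 kcal/mol. The entry on our list is a barrier of 7.3 kcal/mol above the separated molecules, in free energy (Grimme, 1 M).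

Back to the electronic energy, and to the zero. Two partners offer two places to count from: which do we use, and how far apart do they lie? Counted from the complex of the two partners the barrier in electronic energy is 4.4 kcal/mol higher than counted from the separated molecules. Our second entry for this saddle point is a barrier of 0.1 kcal/mol above the complex of the two partners, in electronic energy. Counted from the separated molecules this barrier is negative: the two first bind to the complex, and the saddle point still lies below where they started. Beside it we place a barrier of 0.9 kcal/mol above the complex of the two partners, in free energy (Grimme, 1 atm).

And where does the step lead? The step has a reaction energy that comes to -23.7 kcal/mol between the minima at the two ends of the path, in electronic energy. The potential mimics ωB97M-V/def2-TZVPD.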